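`C[C@@:8]12CC[C@@H:5]([N:9]=[N:6]1)[N:4]=[N:2]2>>C[C:8]1=[N:6][N:9]=[CH:5]CC1.[N:4]#[N:2]`

`CS[C@H]1C[C@@:8]2(C)[N:6]=[N:9][C@@H:5]1[N:4]=[N:2]2>>CS[C@H]1C[C:8](C)=[N:6][N:9]=[CH:5]1.[N:4]#[N:2]`

One class holds both reactions shown: taken from left to right as drawn, either one is a retro-Diels-Alder loss of dinitrogen from the bridged adduct of an azine and an alkene or allene.

One group is swapped between the two structures: a hydrogen in the hydrogen member is a methylthio group in the methylthio member. Start with what goes in. The left-hand side of each reaction is one bridged adduct with bridgehead carbons C8 and C5. C8 carries a methyl group. Three bridges join the bridgeheads: the nitrogen pair N6 and N9, the nitrogen pair N2 and N4, and a two-carbon chain. Now what comes out. The right-hand side of each reaction has two molecules. One is a six-membered ring. The other is dinitrogen. The ring is built from C8, N6, N9, C5 and the two-carbon chain, and N2 and N4 make up the dinitrogen. In both members, C8-N2 breaks and N4-C5 breaks. C8-N6 rises to a double bond. C5-N9 rises to a double bond. N2-N4 rises to a triple bond. N9-N6 drops to a single bond. The swapped group stands on the chain carbon bonded to C5, next to an atom whose bonds change. The other chain carbon lies between that carbon and C8. On the right-hand side, the group keeps its place on the ring carbon beside C5.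

What is compared throughout is the electronic reaction energy at B3LYP-D3(BJ)/def2-SVP; lower means further towards the negative; at 1.0 kcal/mol or less apart, two reaction energies are too close to call; structures are not part of the comparison: reactants and products are the gas-phase ones in both media; both reaction energies are defined alike: the difference between the separate, relaxed molecules of the two sides, with the left-hand side subtracted.

The reaction energies in the gas phase are -32.3 kcal/mol (the hydrogen member) and -34.3 kcal/mol (the methylthio member): the methylthio member is lower in reaction energy by 2.0 kcal/mol.

In a conductor-like polarizable continuum model of toluene the reaction energy of the hydrogen member is -32.4 kcal/mol and that of the methylthio member -34.7 kcal/mol; the two differ by 2.3 kcal/mol, with the methylthio member the lower.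

The methylthio member's reaction energy less the hydrogen member's equals the energy of an exchange on paper, in which the methylthio member's reaction runs forwards and the hydrogen member's backwards.

The shifts from the gas phase to the conductor-like model of toluene are -0.1 kcal/mol (the hydrogen member) and -0.4 kcal/mol (the methylthio member); the difference between the two changes by 0.3 kcal/mol, from -2.0 kcal/mol to -2.3 kcal/mol.

In this class, where 416 pairs of 385 reactions are counted, signs aside, the median is 1.3 kcal/mol for a reaction energy's shift and 0.2 kcal/mol for a difference's change, and 0.4 kcal/mol bounds the change in eight pairs out of ten; a lower member can be named in the gas phase in 191 pairs: in the conductor-like model of toluene the same member is lower in 179, the other in none, and the call is too close in 12; the pairs counted for the class include this pair.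

For one more pair from the class, the difference in the gas phase serves as the estimate in the conductor-like model of toluene, to within 0.4 kcal/mol eight times out of ten; the lower member stays the lower in 179 of 191 pairs that can be ranked; for a single reaction energy the median shift is 1.3 kcal/mol: at least twice a difference's 0.2 kcal/mol; agreement between the two settings is counted; the accuracy of the continuum model is a separate matter.

This pair's own difference changes by 0.3 kcal/mol between the two settings, within the rule's 0.4 kcal/mol; and the methylthio member keeps the lower reaction energy from the gas phase to the conductor-like model of toluene.

How often such an estimate holds was counted on some computed cases of the class; for further cases it may hold less often.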